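`C[N:1]1[C:8](=[O:3])[C:9](=O)[CH:4]=[C:6]1c1ccc([N+](=O)[O-])cc1>>C/[N:1]=[C:6](\c1ccc([N+](=O)[O-])cc1)[CH:4]=[C:9]=O.[C-:8]#[O+:3]`

`C[N:1]1[C:8](=[O:3])[C:9](=O)[CH:4]=[C:6]1C(F)(F)F>>C/[N:1]=[C:6](\C(F)(F)F)[CH:4]=[C:9]=O.[C-:8]#[O+:3]`

Read from left to right, both reactions drawn here are of one class: each is a loss of carbon monoxide from a pyrrole-2,3-dione to an imidoylketene.

Same in the 4-nitrophenyl member and the trifluoromethyl member: the ring and all that happens to it. Each reactant is a five-membered ring of one nitrogen and four carbons, with a methyl group on the nitrogen, two neighbouring carbonyl groups and one ring double bond. Labels, for my own use: N1 carries the methyl group and is bonded to C8 and C6; C8 is a carbonyl carbon, with O3 as its oxygen; C9 is the other carbonyl carbon, and its oxygen has no label; C4 carries the one ring hydrogen and is double-bonded to C6.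

Two bonds break, N1-C8 and C8-C9, and the drawing has no newly formed bond. C8 leaves with O3 as carbon monoxide, the second product, drawn with a triple bond. N1-C6 rises to a double bond, C9-C4 rises to a double bond, and C4-C6 drops to a single bond. The other product is an open chain: the methyl-bearing N1 is double-bonded to C6, and C6 is joined through C4 to the ketene end, C9 with its oxygen.

One group differs, and it sits on C6. The 4-nitrophenyl member has a phenyl ring there, with a nitro group para to C6; the trifluoromethyl member has a carbon bearing three fluorines. C6 is an end of N1-C6 and of C4-C6, and it is next to N1, an end of the breaking N1-C8.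

The barriers are told in electronic energy, in the gas phase; a gap is called only where it is larger than 1.0 kcal/mol; the geometries come from B3LYP-D3(BJ)/def2-SVP for both levels; a barrier means, for both members, the height above the reactant at its lowest located minimum.

At B3LYP-D3(BJ)/def2-SVP one finds a barrier of 44.6 kcal/mol for the 4-nitrophenyl member and of 43.2 kcal/mol for the trifluoromethyl member: the two lie 1.4 kcal/mol apart, and the trifluoromethyl member has the lower barrier.

At ωB97M-V/def2-TZVP, the 4-nitrophenyl member has a barrier of 42.6 kcal/mol and the trifluoromethyl member one of 42.3 kcal/mol: the two lie 0.3 kcal/mol apart, too close to call.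

The barriers move by -2.0 kcal/mol for the 4-nitrophenyl member and by -0.9 kcal/mol for the trifluoromethyl member between B3LYP-D3(BJ)/def2-SVP and ωB97M-V/def2-TZVP: the gap (the trifluoromethyl member's barrier less the 4-nitrophenyl member's) goes from -1.4 kcal/mol to -0.3 kcal/mol and so moves by 1.1 kcal/mol.

Among 202 counted pairs that 139 reactions of the class form, the median size of a barrier's move is 2.7 kcal/mol, that of a gap's move 0.5 kcal/mol; 1.0 kcal/mol or less holds for eight of ten gaps; counted over the 139 pairs whose gap is called at B3LYP-D3(BJ)/def2-SVP: the same order at ωB97M-V/def2-TZVP in 118, the other order in none, too close to call in 21; this pair is one of those counted.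

Where a further pair of the class comes in, carry the gap over from B3LYP-D3(BJ)/def2-SVP to ωB97M-V/def2-TZVP unchanged and allow 1.0 kcal/mol, which covers eight cases of ten; the barriers themselves move at least twice as far: 2.7 kcal/mol in the median against 0.5 kcal/mol; these numbers are on the change of level alone, not on how true either level is.

The gap of this pair moves by 1.1 kcal/mol, which lies beyond the 1.0 kcal/mol of eight in ten; the order of the two is called at B3LYP-D3(BJ)/def2-SVP and too close to call at ωB97M-V/def2-TZVP.

How often such an estimate holds was counted on some computed cases of the class; for further cases it may hold less often.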